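One bond has to be made in `CCc1ccc[n:7][c:8]1[N:5]=[N+:4]=[N-:2]>>CCc1ccc[n:7]2[c:8]1[n:5][n:4][n:2]2`, and that is N7-N2; none has to be broken. The reactant is a pyridine ring with an azide group on C8. The two ring neighbours of C8 are N7 and the carbon that bears an ethyl group. As drawn, the ring nitrogen N7 has two bonds, both within the ring. The azide is a chain of three nitrogens: N5 is attached to C8, N4 stands in the middle with a formal positive charge, and N2 stands at the end with a formal negative charge. Counted along the atoms, N7, C8, N5, N4 and N2 form an open chain of five, so joining N2 to N7 closes a ring. The product has a five-membered ring, made of four nitrogens and one carbon, fused to the six-membered ring of the pyridine. The formal charges of the azide are gone from the product as drawn, and no atom enters or leaves, so reactant and product are isomers. C8-N5 is drawn as a single bond in the reactant and N4-N2 as a double bond, and in the product each is a bond of the new ring. The ethyl group carries no bond that changes. The drawings leave open how high the barrier between the two structures stands.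

Energies are electronic, at B3LYP-D3(BJ)/def2-SVP; the barrier is counted from the minimum at the reactant end of the path; each number in a solvent rests on single points at the gas-phase geometries and is set against the gas phase; 0.5 kcal/mol or less counts as about the same. For the closure the calculation finds a barrier of 19.5 kcal/mol in the gas phase. The conductor-like model lowers the barrier by 1.0 kcal/mol in acetonitrile and lowers it by 0.5 kcal/mol in toluene: the second counts as about the same as in the gas phase. SMD lowers the barrier by 1.7 kcal/mol in acetonitrile and lowers it by 1.1 kcal/mol in toluene. The path in question joins N2 to N7 and ends at the fused ring system of the product. The two continuum models part most for acetonitrile: SMD gives a barrier 0.7 kcal/mol lower than the conductor-like model. By charge is meant the IAO charge. The labelled atoms are the ring nitrogen N7, the ring carbon C8 and the azide nitrogens N5, N4 and N2; at them N7-N2 forms, and C8-N5 and N4-N2 change their bond orders. At the transition state the labelled atoms bear 0.36 e less charge, signs aside, than at the reactant end of the path. Of every 100 steps computed alike whose labelled atoms bear over 0.10 e less charge, signs aside, at the transition state, acetonitrile in the conductor-like model lowers the barrier in 31, leaves it about the same in 38 and raises it in 31: this step is one of the 31 with the lower barrier; in SMD acetonitrile lowers this step's barrier.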